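`C[C:8](C)=[S+:4][O-:1].Fc1c(F)c(F)c([C:3]#[CH:7])c(F)c1F>>C[C:8]1(C)[S:4][O:1][CH:7]=[C:3]1c1c(F)c(F)c(F)c(F)c1F`

`C[C:8](C)=[S+:4][O-:1].c1ccc([C:3]#[CH:7])nc1>>C[C:8]1(C)[S:4][O:1][CH:7]=[C:3]1c1ccccn1`

Each of the two reactions drawn here, read from left to right, is a 1,3-dipolar cycloaddition of a sulfine (a thiocarbonyl oxide) to an alkyne.

One group is swapped between these two drawings, the group on C3: the pentafluorophenyl member carries a pentafluorophenyl ring there, and the 2-pyridyl member carries a 2-pyridyl ring. The pentafluorophenyl ring has six carbons, five of them bearing fluorine, and the carbon without fluorine is the one bonded to C3. The 2-pyridyl ring has five carbons and one nitrogen, and the nitrogen stands next to the ring carbon bonded to C3.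

The other partner is the same sulfine in both members. Its carbon C8 bears two methyl groups and is double-bonded to S4. S4 is drawn with a plus charge and is bonded to O1, which is drawn with a minus charge. The alkyne is a terminal one: C3 is triple-bonded to C7, and C7 carries a hydrogen.

In both members, two new bonds form, C8-C3 and O1-C7. C8-S4 drops to a single bond, and C3-C7 ends up as a double bond. The swapped group is attached directly to C3, an atom that takes on one of the new bonds. Each product is a neutral five-membered ring running from C8 through S4, O1, C7 and C3 back to C8.

Either member's barrier starts from the separated molecules; every barrier below is an electronic energy in the gas phase; at 1.0 kcal/mol or less a gap counts as too close to call; the geometries come from B3LYP-D3(BJ)/def2-SVP for both levels.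

At B3LYP-D3(BJ)/def2-SVP the barrier is 10.5 kcal/mol for the pentafluorophenyl member and 9.2 kcal/mol for the 2-pyridyl member; the 2-pyridyl member's is the lower by 1.3 kcal/mol.

The pentafluorophenyl member's barrier stands at 21.9 kcal/mol and the 2-pyridyl member's at 21.0 kcal/mol at ωB97M-V/def2-TZVP: the two lie 0.9 kcal/mol apart, too close to call.

Set against B3LYP-D3(BJ)/def2-SVP, ωB97M-V/def2-TZVP moves the pentafluorophenyl member's barrier by +11.4 kcal/mol and the 2-pyridyl member's by +11.8 kcal/mol: the gap (the 2-pyridyl member's barrier less the pentafluorophenyl member's) goes from -1.3 kcal/mol to -0.9 kcal/mol and so moves by 0.4 kcal/mol.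

For the 562 pairs counted in this class, which 457 reactions make up, by size, the median move is 10.3 kcal/mol for a barrier and 0.5 kcal/mol for a gap, and eight gaps of ten move by 1.1 kcal/mol or less; of the 276 pairs whose gap is called at B3LYP-D3(BJ)/def2-SVP, the order is kept at ωB97M-V/def2-TZVP by 214, turned round by none and too close to call for 62; this pair is among those counted.

For a further pair of this class, the gap at B3LYP-D3(BJ)/def2-SVP stands for the gap at ωB97M-V/def2-TZVP, give or take 1.1 kcal/mol in eight cases of ten; a barrier by itself moves by 10.3 kcal/mol in the median, at least twice as far as a gap (0.5 kcal/mol); the 1.1 kcal/mol comes from the spread of the gaps' moves and holds nothing of the error of either level.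

The gap of this pair moves by 0.4 kcal/mol, which lies within the 1.1 kcal/mol of eight in ten; the 2-pyridyl member has the lower barrier at B3LYP-D3(BJ)/def2-SVP; at ωB97M-V/def2-TZVP the two are too close to call.

How often such an estimate holds was counted on some computed cases of the class; for further cases it may hold less often.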